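`C[C@H:2]1[N:6]=[N:9][CH2:5][CH:1]=[C:3]1C(F)(F)F>>C/[CH:2]=[C:3](/C(F)(F)F)[CH:1]=[CH2:5].[N:6]#[N:9]`

`C[Si](C)(C)C[C:3]1=[CH:1][CH2:5][N:9]=[N:6][C@H:2]1C>>C[Si](C)(C)C/[C:3](=[CH:2]/C)[CH:1]=[CH2:5].[N:6]#[N:9]`

One class holds both reactions shown: taken from left to right as drawn, either one is a retro-Diels-Alder loss of dinitrogen from a 3,6-dihydropyridazine to a diene.

In both the trifluoromethyl member and the (trimethylsilyl)methyl member, the left-hand side is one molecule: a six-membered ring of C2, N6, N9, C5, C1 and C3, with N6 double-bonded to N9, C3 double-bonded to C1, and a methyl group on C2. The right-hand side of each holds two molecules: dinitrogen, made of N6 and N9, and an open-chain diene whose carbon backbone runs C5, C1, C3, C2. The ring's two bonds to nitrogen are gone: C2-N6 breaks and C5-N9 breaks. C2-C3 rises to a double bond, C1-C5 rises to a double bond, and C3-C1 drops to a single bond, while N9-N6 rises to a triple bond. The one group changed between the members stands on C3: a trifluoromethyl group in the trifluoromethyl member, a (trimethylsilyl)methyl group in the (trimethylsilyl)methyl member. On the left-hand side, C3 is a ring atom bonded to C2, the carbon that loses N6, so the group sits on an atom whose own bonds change and next to a carbon that parts from nitrogen. On the right-hand side, the group remains on C3, now an inner carbon of the diene, between C2 and C1.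

The structures of reactants and products were optimised once, at B3LYP-D3(BJ)/def2-SVP, and both levels use them; lower means further towards the negative; at 1.0 kcal/mol or less apart, two reaction energies are too close to call; either member's reaction energy is a difference between the separate, relaxed molecules of the two sides: right-hand side less left-hand side; only the level changes; the reaction energies stay electronic and in the gas phase.

Taken at M06-2X/def2-TZVP, the reaction energy is -36.8 kcal/mol in the trifluoromethyl member's case and -35.1 kcal/mol in the (trimethylsilyl)methyl member's; the trifluoromethyl member's reaction energy is the lower of the two, by 1.7 kcal/mol.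

At ωB97M-V/def2-TZVP the trifluoromethyl member shows a reaction energy of -35.4 kcal/mol, the (trimethylsilyl)methyl member one of -33.8 kcal/mol, so that the trifluoromethyl member lies 1.6 kcal/mol lower.

The difference, the (trimethylsilyl)methyl member's reaction energy less the trifluoromethyl member's, is itself a reaction energy: that of a formal exchange, the (trimethylsilyl)methyl member's reaction run forwards and the trifluoromethyl member's run backwards.

On going from M06-2X/def2-TZVP to ωB97M-V/def2-TZVP the reaction energy of the trifluoromethyl member shifts by +1.4 kcal/mol, the one of the (trimethylsilyl)methyl member by +1.3 kcal/mol; the difference between the two changes by 0.1 kcal/mol, from +1.7 kcal/mol to +1.6 kcal/mol.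

The count for this class covers 315 pairs built from 253 reactions: this change of level shifts a reaction energy by 1.2 kcal/mol and the difference within a pair by 0.3 kcal/mol, median sizes; in eight pairs out of ten the difference changes by at most 0.6 kcal/mol; of 227 pairs with a lower member at M06-2X/def2-TZVP, that member is still the lower at ωB97M-V/def2-TZVP in 211, the other one in none, and the call is too close in 16; this pair is one of the pairs counted for the class.

For one more pair from the class, no correction is applied: the difference at M06-2X/def2-TZVP is taken over at ωB97M-V/def2-TZVP, and eight times out of ten that misses by 0.6 kcal/mol or less; the ranking is kept in 211 of 227 ranked pairs; single reaction energies are shifted at least twice as much, 1.2 kcal/mol against 0.3 kcal/mol in the median; the counts compare one setting with the other and give no verdict on either level.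

This pair's own difference changes by 0.1 kcal/mol between the two settings, within the rule's 0.6 kcal/mol; the trifluoromethyl member stays the lower member, at M06-2X/def2-TZVP and at ωB97M-V/def2-TZVP.

How often such an estimate holds was counted on some computed cases of the class; for further cases it may hold less often.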